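`C[C:6](=O)[C@@:4]1(C)[CH:5]=[CH:8][C:2](c2ccc(Cl)cc2)=[CH:3]1`

Notes to myself on one saddle point and the several numbers it can carry. C4 is the ring carbon with four single bonds: it carries the acetyl group through C6, plus a methyl group. Its neighbour C3 carries one hydrogen and is double-bonded to C2, and C2 carries the chlorophenyl group. On the other side of C4, C5 and C8 carry one hydrogen each and are double-bonded to each other. The whole step as drawn: `C[C:6](=O)[C@@:4]1(C)[CH:5]=[CH:8][C:2](c2ccc(Cl)cc2)=[CH:3]1>>C[C:6](=O)[C@H:3]1[C:4](C)=[CH:5][CH:8]=[C:2]1c1ccc(Cl)cc1`.

As drawn, from left to right, this step is a [1,5]-sigmatropic shift of an acyl group around a cyclopentadiene ring.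

Reading across the arrow, C6-C3 forms and C6-C4 breaks. C4-C5 rises to a double bond, and so does C2-C8. C3-C2 drops to a single bond, and C8-C5 drops to a single bond as well. The ring is five-membered on both sides, and the carbonyl oxygen stays on C6 throughout.

Open questions for this step. How high is the saddle point? From where is that height counted? What happens to it when the same geometries go through other levels? And where does the step end up?

One convention before any energy: the level is ωB97M-V/def2-TZVP//B3LYP-D3(BJ)/def2-SVP in the gas phase and the energies are given in electronic energy, unless something else is named; a barrier is counted from the reactant at its lowest located minimum. For the height, the calculation finds a barrier of 20.7 kcal/mol in electronic energy above the reactant at its lowest located minimum at ωB97M-V/def2-TZVP//B3LYP-D3(BJ)/def2-SVP in the gas phase.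

Now the starting point. This is one molecule going to one molecule, so separated partners play no part in the count. The end of the path offers a second place to count from, the minimum sitting there. Taking that one, the climb comes to a barrier of 20.7 kcal/mol in electronic energy above the minimum at the reactant end of the path at ωB97M-V/def2-TZVP//B3LYP-D3(BJ)/def2-SVP in the gas phase.

Now the level of theory: how does this same saddle point read under each of the levels at hand? With the saddle point and the minima on both sides kept as optimised at B3LYP-D3(BJ)/def2-SVP, the barrier in electronic energy above the reactant at its lowest located minimum in the gas phase comes to 17.6 kcal/mol at B3LYP-D3(BJ)/def2-SVP, 17.7 kcal/mol at B3LYP/6-31G(d), 18.8 kcal/mol at M06-2X/6-311+G(d,p), 16.2 kcal/mol at PBE0-D3(BJ)/def2-TZVP and 20.7 kcal/mol at ωB97M-V/def2-TZVP.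

Each of those can also be set against the level that produced the geometries, one at a time. Going from B3LYP-D3(BJ)/def2-SVP to B3LYP/6-31G(d)//B3LYP-D3(BJ)/def2-SVP, in electronic energy in the gas phase, moves the barrier, counted from the reactant at its lowest located minimum, by 0.1 kcal/mol, which counts as about the same. Next on my list, going from B3LYP-D3(BJ)/def2-SVP to M06-2X/6-311+G(d,p)//B3LYP-D3(BJ)/def2-SVP, in electronic energy in the gas phase, raises the barrier, counted from the reactant at its lowest located minimum, by 1.2 kcal/mol. And for the third, going from B3LYP-D3(BJ)/def2-SVP to PBE0-D3(BJ)/def2-TZVP//B3LYP-D3(BJ)/def2-SVP, in electronic energy in the gas phase, lowers the barrier, counted from the reactant at its lowest located minimum, by 1.3 kcal/mol.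

Where does the step lead? C3 now carries the acetyl group and one hydrogen, and C4 keeps its methyl group. The step has a -6.1 kcal/mol reaction energy in electronic energy between the minima at the two ends of the path at B3LYP-D3(BJ)/def2-SVP in the gas phase. It also has a -4.4 kcal/mol reaction energy in electronic energy between the minima at the two ends of the path at ωB97M-V/def2-TZVP//B3LYP-D3(BJ)/def2-SVP in the gas phase.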